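Read as drawn, the reaction `CN(C)C(=O)[C@@:9]12O[C@@H:2]([CH:8]=[CH:6]1)[C:4](C(F)(F)F)=[C:7]2C(F)(F)F>>CN(C)C(=O)[c:9]1o[cH:2][c:4](C(F)(F)F)[c:7]1C(F)(F)F.[CH:6]#[CH:8]` has a dimethylamide group on the bridgehead carbon C9, one hydrogen on the other bridgehead carbon C2, and one trifluoromethyl group on each of C4 and C7. As drawn, from left to right, this step is a retro-Diels-Alder loss of an alkyne from a 7-oxanorbornadiene to a furan.

The reactant is a bicycle of seven ring atoms. Its oxygen atom bridges C9 and C2, and it stays bonded to each of them through the step. Two bridges of two carbon atoms also link the bridgeheads. One runs from C9 through C6 and C8 to C2; its two atoms are joined by a double bond, and each carries one hydrogen. The other runs from C9 through C7 and C4 to C2; its two atoms are also joined by a double bond, and each carries a trifluoromethyl group. C9 bears no hydrogen: its four bonds go to the oxygen, C6, C7 and the carbonyl carbon of the amide. C2 is bonded to the oxygen, C8, C4 and its hydrogen. C9 and C2 are the two stereocentres of the reactant, and the products carry none.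

Two bonds break, C9-C6 and C2-C8, and no new bond forms between atoms that were apart. The amide and trifluoromethyl groups take no part in these changes. The freed pair C6 and C8 leaves as acetylene, `[CH:6]#[CH:8]`: C8-C6 rises to a triple bond, and each of its carbons keeps its hydrogen. In the remaining ring, C9-C7 and C4-C2 each rise to a double bond, and C7-C4 drops to a single bond. The oxygen, C9, C7, C4 and C2 now make up the five-membered ring of the furan `CN(C)C(=O)[c:9]1o[cH:2][c:4](C(F)(F)F)[c:7]1C(F)(F)F`, with the dimethylamide group on C9, trifluoromethyl groups on C7 and C4, and hydrogen on C2.

Barriers from the reactant at its lowest located minimum, in electronic energy, in the gas phase, on geometries optimised at B3LYP-D3(BJ)/def2-SVP. This step's barrier is 36.6 kcal/mol at B3LYP-D3(BJ)/def2-SVP and 40.6 kcal/mol at ωB97M-V/def2-TZVP: it moves by +4.0 kcal/mol. Over 153 steps of the class, computed alike, that change has a median of +5.4 kcal/mol; its middle eight tenths run from +3.9 kcal/mol to +7.1 kcal/mol: this step lies inside that span. What to allow for on a next step of this class computed alike: 1.7 kcal/mol around the barrier at B3LYP-D3(BJ)/def2-SVP with the class's median added, as in eight of ten or more of these steps. For this step the sum is 42.0 kcal/mol and the barrier at ωB97M-V/def2-TZVP 40.6 kcal/mol: 1.4 kcal/mol apart, within the allowance.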